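`N[CH:1]=[N+:7]=[CH-:3].C[CH2:9]O`

An amino group and a hydrogen sit on C1, and a methyl group, a hydroxyl group and two hydrogens, one of them H9, sit on C9, in the reaction drawn as `N[CH:1]=[N+:7]=[CH-:3].C[CH2:9]O>>C[CH:9](O)[CH:1](N)[N:7]=[CH2:3]`. The bonds that change in this step: a carbon-carbon bond forms, a carbon-hydrogen bond forms, a carbon-hydrogen bond breaks and a carbon-nitrogen double bond becomes a single bond; the members of its class, steps that start from two molecules, drawn from a public data set and recomputed here, share this pattern. The class takes in which changing bonds share an atom and leaves out all else in a structure; in size the members go up to 9 non-hydrogen atoms.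

What are the two molecules? The one that holds C1 is an open chain of three atoms, C1, N7 and C3, joined by two double bonds as drawn. N7, in the middle, bears a formal positive charge. C3, at the end, bears a formal negative charge and one hydrogen. The other molecule is ethanol, and C9 is the carbon that bears its hydroxyl group.

Which bonds change, and between which atoms? H9 passes from carbon to carbon: C9-H9 breaks and C3-H9 forms. In the same step C1-C9 forms and joins the two molecules, and C1-N7 drops to a single bond.

What is new in the product, `[CH2:3]=[N:7][CH:1](N)[CH:9](C)O`? The formal charges are gone. C3 now bears two hydrogens and is a methylene end. C1 now bears C9 along with its amino group, its hydrogen and N7, and C9 bears C1 in place of H9.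

Electronic energies in the gas phase, barriers from the separated molecules; both levels on geometries from B3LYP-D3(BJ)/def2-SVP. From B3LYP-D3(BJ)/def2-SVP to ωB97M-V/def2-TZVP this step's barrier goes from 24.5 kcal/mol to 29.7 kcal/mol: by +5.2 kcal/mol. Among the 54 steps of its class computed alike the median move is +3.3 kcal/mol; between +0.2 kcal/mol and +5.4 kcal/mol lie eight of ten: this step lies inside that span. For a next step of this class computed alike, add the class's median to its barrier at B3LYP-D3(BJ)/def2-SVP and allow 3.1 kcal/mol either way for the barrier at ωB97M-V/def2-TZVP: the sum lay that near in eight of ten or more of the steps counted. Taken as it is, this step's barrier at B3LYP-D3(BJ)/def2-SVP misses the one at ωB97M-V/def2-TZVP by 5.2 kcal/mol; the sum with the median, 27.8 kcal/mol, is 1.9 kcal/mol off, within the allowance. This step belongs to the 54 steps counted.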